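`FC(F)(F)c1cccc(C[S:3][O:4][CH2:6][C:2]#[CH:9])c1`

Which number is the barrier of this step, when one saddle point can be quoted in so many ways?

Begin with the ring of atoms in which the bonds change: at the transition state the reacting atoms S3, O4, C6, C2 and C9 form a ring of five, in the step `FC(F)(F)c1cccc(C[S:3][O:4][CH2:6][C:2]#[CH:9])c1>>FC(F)(F)c1cccc(C[S@@:3]([CH:9]=[C:2]=[CH2:6])=[O:4])c1`. As drawn, from left to right, this step is a [2,3]-sigmatropic rearrangement of a propargylic sulfenate to an allenyl sulfoxide. Reading the two structures, C9-S3 forms and C6-O4 breaks. The three-carbon chain of C6, C2 and C9 stays in one piece, and it is attached to sulfur through C9 in the product, where it was attached to oxygen through C6 in the reactant. In the drawn product, C2-C6 and O4-S3 each rise to a double bond, and C2-C9 drops from a triple to a double bond. The aromatic ring with its trifluoromethyl group is carried through as drawn.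

So there are three questions to ask. How high is the saddle point in each kind of energy? From which minimum does the count start? And where does the step lead?

Take the convention for the energies first: what follows is electronic energy at ωB97M-V/def2-TZVP on geometries from B3LYP-D3(BJ)/def2-SVP in the gas phase wherever nothing else is named, with each barrier counted from the reactant at its lowest located minimum. On that footing the step has a barrier of 24.2 kcal/mol in electronic energy above the reactant at its lowest located minimum at ωB97M-V/def2-TZVP//B3LYP-D3(BJ)/def2-SVP in the gas phase.

Now walk through the kinds of energy, one at a time. Zero-point energy is the first addition to the bare electronic energy, and the step then has a barrier of 22.7 kcal/mol in electronic energy with zero-point energy above the reactant at its lowest located minimum at ωB97M-V/def2-TZVP//B3LYP-D3(BJ)/def2-SVP in the gas phase. Seen as a shift, going from electronic energy to electronic energy with zero-point energy at B3LYP-D3(BJ)/def2-SVP in the gas phase lowers the barrier, counted from the reactant at its lowest located minimum, by 1.5 kcal/mol.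

The enthalpy of activation is the difference in heat content, at constant pressure, between the transition state and the reactant. For this saddle point the calculation has a barrier of 22.4 kcal/mol in enthalpy above the reactant at its lowest located minimum at ωB97M-V/def2-TZVP//B3LYP-D3(BJ)/def2-SVP in the gas phase.

Then comes free energy, where the step has a barrier of 22.4 kcal/mol in free energy (harmonic, 1 atm) above the reactant at its lowest located minimum at ωB97M-V/def2-TZVP//B3LYP-D3(BJ)/def2-SVP in the gas phase. As a shift, going from electronic energy to free energy (harmonic, 1 atm) at B3LYP-D3(BJ)/def2-SVP in the gas phase lowers the barrier, counted from the reactant at its lowest located minimum, by 1.8 kcal/mol.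

The treatment of the low modes is the next choice, and here the step has a barrier of 22.6 kcal/mol in free energy (low modes after Grimme, 1 atm) above the reactant at its lowest located minimum at ωB97M-V/def2-TZVP//B3LYP-D3(BJ)/def2-SVP in the gas phase.

The standard state is the last choice on our way. With harmonic modes the step has a barrier of 22.4 kcal/mol in free energy (harmonic, 1 M) above the reactant at its lowest located minimum at ωB97M-V/def2-TZVP//B3LYP-D3(BJ)/def2-SVP in the gas phase. With the low modes treated after Grimme it has a barrier of 22.6 kcal/mol in free energy (low modes after Grimme, 1 M) above the reactant at its lowest located minimum at ωB97M-V/def2-TZVP//B3LYP-D3(BJ)/def2-SVP in the gas phase.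

From where is the barrier counted? Up to now every count has started from the zero named at the outset. The minimum at the reactant end of the path is a starting point of its own, and counted from it the step has a barrier of 23.1 kcal/mol in electronic energy above the minimum at the reactant end of the path at ωB97M-V/def2-TZVP//B3LYP-D3(BJ)/def2-SVP in the gas phase.

Where does the step lead, then, once the sulfur-carbon bond stands in the product `C=C=C[S@@](=O)Cc1cccc(C(F)(F)F)c1`?

The step has a reaction energy of 0.4 kcal/mol in electronic energy between the minima at the two ends of the path at B3LYP-D3(BJ)/def2-SVP in the gas phase.

It also has a reaction energy of -5.9 kcal/mol in electronic energy between the minima at the two ends of the path at ωB97M-V/def2-TZVP//B3LYP-D3(BJ)/def2-SVP in the gas phase.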